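Student: Looking at `C[C:5]1([CH3:4])C/[C:1]1=[C:3](\O)[NH2:2]>>[H]/[N:2]=[C:3](\O)[C:1]1=[C:5](C)C1.[CH4:4]`, which bonds have to be made and broken, and how far does the barrier depend on the kind of calculation?

Tutor: C4-H2 has to be made, while N2-H2 and C5-C4 have to be broken. This step is classed by the bonds that change in it: a carbon-hydrogen bond forms, a carbon-carbon bond breaks, a hydrogen-nitrogen bond breaks, a carbon-carbon single bond becomes a double bond, a carbon-nitrogen single bond becomes a double bond and a carbon-carbon double bond becomes a single bond; the other members are steps that start from one molecule, taken from a public data set and computed anew, that share this pattern. For the class it counts which bonds change and which of them share an atom, nothing else in the molecule; no member has more than 9 non-hydrogen atoms.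

Start with the reactant, `C[C:5]1([CH3:4])C/[C:1]1=[C:3](/[NH2:2])O`. Its three-membered carbon ring holds C1, C5 and an unlabelled methylene carbon. C5 bears two methyl groups, and C4 is one of them. C1 stands in a double bond to C3, outside the ring. C3 bears a hydroxyl group and the amino group of N2, and H2 is one of the two hydrogens on N2. The hydrogen H2 ends up on C4, the methyl carbon cut from C5, and that gives methane, `[CH4:4]`. At the saddle point H2, N2, C3, C1, C5 and C4 form a ring of six atoms. C1-C3 drops to a single bond. New in `[H]/[N:2]=[C:3](\O)[C:1]1=[C:5](C)C1` are two double bonds: C1-C5, which turns the ring into a cyclopropene, and C3-N2. C5 now bears one methyl group, N2 one hydrogen, and C1 the carbon C3 with its hydroxyl group.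

Barriers from the minimum at the reactant end of the path, in electronic energy, in the gas phase, on geometries optimised at B3LYP-D3(BJ)/def2-SVP. 81.6 kcal/mol at M06-2X/def2-TZVP, 82.0 kcal/mol at ωB97M-V/def2-TZVP: this step's barrier moves by +0.4 kcal/mol between the two. Its class, 30 steps computed alike, has a median of +0.4 kcal/mol for that change, with eight of ten from -0.7 kcal/mol to +1.2 kcal/mol: this step lies inside that span. The class's median move is small, +0.4 kcal/mol, so it is the allowance that counts; take the barrier at M06-2X/def2-TZVP of a next step computed alike and add the median of its class; the barrier at ωB97M-V/def2-TZVP should lie within 1.1 kcal/mol of that: of the steps counted, eight of ten or more bear that out. Left as it stands, this step's 81.6 kcal/mol at M06-2X/def2-TZVP lies 0.4 kcal/mol from its barrier at ωB97M-V/def2-TZVP; the class's median added gives a sum of 82.0 kcal/mol, 0.0 kcal/mol away: within the allowance. This step is one of the 30 steps counted.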